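`[CH2:6]=[CH:4][CH:2]=[CH2:8].CS(=O)(=O)/[CH:5]=[CH:7]/C>>CS(=O)(=O)[C@@H:5]1[CH2:8][CH:2]=[CH:4][CH2:6][C@H:7]1C`

`C/[CH:8]=[CH:2]/[CH:4]=[CH2:6].CS(=O)(=O)/[CH:5]=[CH:7]/C>>CS(=O)(=O)[C@H:5]1[C@H:8](C)[CH:2]=[CH:4][CH2:6][C@@H:7]1C`

The two reactions shown share their class: either one, taken from left to right as drawn, is a Diels-Alder reaction.

Both reactions share one partner on the left-hand side: the alkene built on C5 and C7, with a methylsulfonyl group on C5 and a methyl group on C7. The other left-hand partner is a diene, the four-carbon chain C6, C4, C2, C8, drawn with double bonds at C6-C4 and C2-C8. The right-hand side of each reaction is one molecule with a six-membered carbon ring, running C5, C8, C2, C4, C6, C7 and closing back on C5. In both the hydrogen member and the methyl member, two new bonds form, C6-C7 and C8-C5. C6-C4, C2-C8 and C7-C5 each drop to a single bond, and C4-C2 rises to a double bond. The one changed group stands on C8: the hydrogen member has a hydrogen atom there, and the methyl member has a methyl group. On the left-hand side of the methyl member, this methyl group sits on a diene end, C8, an atom whose bonds change. On the right-hand side it sits on the same atom, now a ring carbon bonded to C2 and C5, and C5 carries the methylsulfonyl group.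

The four numbers rest on the structures optimised at B3LYP-D3(BJ)/def2-SVP; both reaction energies are defined alike: the difference between the separate, relaxed molecules of the two sides, with the left-hand side subtracted; the four reaction energies are electronic energies, computed for the gas phase; two reaction energies within 1.0 kcal/mol of each other are too close to call; otherwise the more negative one is named as the lower.

At M06-2X/def2-TZVP the reaction energy of the hydrogen member is -45.6 kcal/mol and that of the methyl member -41.2 kcal/mol; the difference comes to 4.4 kcal/mol, and the lower value belongs to the hydrogen member.

For the reaction energy at ωB97M-V/def2-TZVP the calculation returns -46.9 kcal/mol for the hydrogen member and -43.4 kcal/mol for the methyl member; the difference comes to 3.5 kcal/mol, and the lower value belongs to the hydrogen member.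

The methyl member's reaction energy less the hydrogen member's equals the energy of an exchange on paper, in which the methyl member's reaction runs forwards and the hydrogen member's backwards.

From M06-2X/def2-TZVP to ωB97M-V/def2-TZVP, -1.3 kcal/mol is the shift of the hydrogen member's reaction energy and -2.2 kcal/mol that of the methyl member's; that takes the difference from +4.4 kcal/mol to +3.5 kcal/mol: a change of 0.9 kcal/mol.

For this class the count runs over 3,579 pairs, which draw on 3,823 reactions: the median sizes are 2.6 kcal/mol for the shift of a reaction energy and 0.2 kcal/mol for the change of a difference; in eight pairs out of ten the change stays at 0.4 kcal/mol or less; a lower member is named at M06-2X/def2-TZVP in 2,149 pairs; at ωB97M-V/def2-TZVP that member stays lower in 2,058, gives way in none, and the call is too close in 91; that count includes this pair.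

For one more pair from the class, take the difference at ωB97M-V/def2-TZVP to be its value at M06-2X/def2-TZVP: within 0.4 kcal/mol of that value eight times out of ten; in 2,058 of the 2,149 ranked pairs the lower member stays the same; the 0.2 kcal/mol of a difference compares with 2.6 kcal/mol for a reaction energy on its own: at least double; the counts compare one setting with the other and give no verdict on either level.

Held against that rule, this pair's difference changes by 0.9 kcal/mol, outside the rule's 0.4 kcal/mol; the ranking is the same both times: the hydrogen member lies lower at M06-2X/def2-TZVP and at ωB97M-V/def2-TZVP.

How often such an estimate holds was counted on some computed cases of the class; for further cases it may hold less often.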